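Student: In `[H]/[C-:4]=[NH+:1]/[CH:6]1N[C:9](=C)[O:2]1>>[H]/[N:1]=[CH:4]/[C:9](=C)N[CH:6]=[O:2]`, what happens to the small ring, and in which sequence do its bonds go?

Tutor: Begin with the bonds that have to be made and broken. C9-C4 forms. C9-O2 breaks. C6-N1 breaks. Now look at where these atoms sit in the reactant `[H]/[C-:4]=[NH+:1]/[CH:6]1N[C:9](=C)[O:2]1`. There is a four-membered ring made of C6, a nitrogen that carries hydrogen, C9 and O2. C9 also carries a methylene group outside the ring through a double bond. C6 holds the side arm: it is bonded to N1, which is drawn with a positive charge, and N1 is doubly bonded to C4, drawn with a negative charge. In the product `[H]/[N:1]=[CH:4]/[C:9](=C)N[CH:6]=[O:2]` the ring is gone. C4 is attached to C9, N1 is left as the end of an imine, and C6 is drawn with a double bond to O2, a formyl group on the nitrogen that used to be in the ring. So the arm leaves C6 through one of its atoms and arrives at C9 through the other.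

That leaves several questions open. Where do the atoms stand at the beginning of the stretch in which the bonds change? How high is the barrier, and where on the path does the transition state lie? Do the two bonds that break go in one motion, or in sequence?

Two conventions are needed to follow the path. On energies, what follows is electronic energy at B3LYP-D3(BJ)/def2-SVP in the gas phase wherever nothing else is named, with each barrier counted from the minimum at the reactant end of the path. On bonding, the bond orders are of Wiberg's kind, in the IAO basis.

Look at the start of the stretch, at the distance from C4 to C9 and at the two ring-side bonds that are still in place: 3% into the stretch of the path in which the bonds change, the electronic energy at B3LYP-D3(BJ)/def2-SVP in the gas phase stands at 28.7 kcal/mol above the minimum at the reactant end of the path; C9-C4 is 2.44 Å long (bond order 0.08), C9-O2 is 1.47 Å long (0.92), C6-N1 is 1.52 Å long (0.88).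

Next comes the top of the profile. The calculation finds a 50.0 kcal/mol barrier in electronic energy above the minimum at the reactant end of the path at B3LYP-D3(BJ)/def2-SVP in the gas phase. A single-point energy on the same geometry gives a 51.3 kcal/mol barrier in electronic energy above the minimum at the reactant end of the path at ωB97M-V/def2-TZVP//B3LYP-D3(BJ)/def2-SVP in the gas phase. As for its position, the transition state lies at 30% of the stretch of the path in which the bonds change.

Beyond the top, the thing to watch is what remains of the link from the arm to C6 and of the ring bond at C9, and how close C4 has come to its new partner: 75% into the stretch of the path in which the bonds change, the electronic energy at B3LYP-D3(BJ)/def2-SVP in the gas phase stands at 8.7 kcal/mol below the minimum at the reactant end of the path; C9-C4 is 1.70 Å long (bond order 0.92), C9-O2 is 2.19 Å long (0.06), C6-N1 is 1.97 Å long (0.25).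

That brings us to your question about the sequence of the two bonds that break, and here the computed path is definite: along the path C9-O2 changes before C6-N1.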